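`Cl[C:1]1=[CH:4][CH:3]=[CH:2]CC1.C[C:8]#[C:7]C#N>>C[C:8]1=[C:7](C#N)[C@H:2]2CC[C@:1]1(Cl)[CH:4]=[CH:3]2`

`C[C:1]1=[CH:4][CH:3]=[CH:2]CC1.C[C:8]#[C:7]C#N>>C[C@:1]12CC[C@H:2]([CH:3]=[CH:4]1)[C:7](C#N)=[C:8]2C`

Each of the two reactions drawn here, read from left to right, is a Diels-Alder reaction with an alkyne as the dienophile.

The single change between the two structures is the group on C1: a chlorine atom in the chloro member, a methyl group in the methyl member. In each member the diene is a six-membered carbon ring with the double bonds C1-C4 and C3-C2, joined through C4-C3, and two methylene groups complete the ring between C2 and C1. The alkyne is an open chain, identical in both members: C8 and C7 are linked by a triple bond, C8 carries a methyl group and C7 a cyano group. Two bonds form, C1-C8 and C2-C7, and no bond breaks as drawn. In the ring, C4-C3 rises to a double bond, while C1-C4 and C3-C2 each drop to a single bond; C8-C7 is a double bond in the product. The changed group stands directly on a reacting atom: C1 is one of the two carbons that take on a new bond. Each product is bicyclic, with C1 and C2 as bridgeheads linked by three two-carbon bridges: C4-C3, C8-C7 and the two methylene groups. The chlorine atom or the methyl group stays on bridgehead C1.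

No structure is optimised anew for either level: the geometries are those of B3LYP-D3(BJ)/def2-SVP; the barriers are given in electronic energy, in the gas phase; the zero of both barriers is the separated molecules; at 1.0 kcal/mol or less a gap counts as too close to call. The chloro member comes to a barrier of 27.8 kcal/mol at B3LYP/def2-SVP, the methyl member to one of 28.9 kcal/mol; between the two lies a gap of 1.1 kcal/mol, the chloro member being the lower. At B3LYP-D3(BJ)/def2-SVP, the chloro member has a barrier of 16.5 kcal/mol and the methyl member one of 17.7 kcal/mol; the gap is 1.2 kcal/mol, and the lower barrier is the chloro member's. With the change of level the chloro member's barrier moves by -11.3 kcal/mol and the methyl member's by -11.2 kcal/mol; the gap, the methyl member's barrier less the chloro member's, goes from +1.1 kcal/mol to +1.2 kcal/mol: a move of 0.1 kcal/mol. Over 97 counted pairs, made of 133 reactions of this class, by size, the median move is 9.0 kcal/mol for a barrier and 0.3 kcal/mol for a gap, and eight gaps of ten move by 0.8 kcal/mol or less; where the gap is called at B3LYP/def2-SVP, in 59 pairs, the order holds at B3LYP-D3(BJ)/def2-SVP in 54, turns in none and is too close to call in 5; the count takes in this pair too. As for a further pair of this class, the gap at B3LYP-D3(BJ)/def2-SVP is usually found within 0.8 kcal/mol of the gap at B3LYP/def2-SVP; a single barrier is another matter: its median move, 9.0 kcal/mol, is at least twice the gap's, 0.3 kcal/mol; the 0.8 kcal/mol comes from the spread of the gaps' moves and says nothing of the error of either level. The gap of this pair moves by 0.1 kcal/mol, which lies within the 0.8 kcal/mol that covers eight cases of ten; the pair's order holds: the chloro member has the lower barrier at B3LYP/def2-SVP and at B3LYP-D3(BJ)/def2-SVP.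

How often such an estimate holds was counted on some computed cases of the class; for further cases it may hold less often.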